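When the group on the aryl ring is changed across four reactions of one kind, how far does the barrier move, and which other quantity changes from member to member along with it?

The acetoxy member stands as the model for the shared chemistry: `CC(=O)Oc1cccc([C:1]#[N+:5][S-:7])c1.[CH:4]#[CH:9]>>CC(=O)Oc1cccc(-[c:1]2[n:5][s:7][cH:9][cH:4]2)c1`. Ethyne, `[CH:4]#[CH:9]`, adds across the carbon-nitrogen-sulfur chain of `CC(=O)Oc1cccc([C:1]#[N+:5][S-:7])c1` and gives `CC(=O)Oc1cccc(-[c:1]2[cH:4][cH:9][s:7][n:5]2)c1`. Two bonds form, C1-C4 and S7-C9. C1-N5 and C4-C9, each drawn as a triple bond in the reactants, end up as bonds of a new ring. That ring, as drawn in the product, is five-membered and holds three carbons, one nitrogen and one sulfur. The labels and the bond changes are the same in all four members.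

What differs lies outside the new ring. The varied group sits on the aryl ring, and one unsubstituted ring carbon stands between its carbon and the ring carbon that carries C1. The four reactants then fall into groups by the atom that joins the varied group to the ring. In `COC(=O)c1cccc(C#[N+][S-])c1` and `CC(=O)c1cccc(C#[N+][S-])c1`, the methoxycarbonyl and acetyl members, that atom is a carbonyl carbon. In `CC(=O)Oc1cccc(C#[N+][S-])c1`, the acetoxy member, an oxygen atom stands between the ring and the carbonyl. In `CCc1cccc(C#[N+][S-])c1`, the ethyl member, a methylene carbon joins the ring, and the group carries no carbonyl.

How high is the climb in each member? Here barriers are counted from the separated molecules; unless something else is named they are given in electronic energy, in the gas phase, at ωB97M-V/def2-TZVP//B3LYP-D3(BJ)/def2-SVP. Setting the acetoxy member beside the methoxycarbonyl member, the barrier in electronic energy above the separated molecules at ωB97M-V/def2-TZVP//B3LYP-D3(BJ)/def2-SVP in the gas phase for the acetoxy member, 9.2 kcal/mol, and that for the methoxycarbonyl member, 10.1 kcal/mol, are about the same. The remaining pair reads as follows in the calculation: the barrier in electronic energy above the separated molecules at ωB97M-V/def2-TZVP//B3LYP-D3(BJ)/def2-SVP in the gas phase for the acetyl member, 9.9 kcal/mol, and that for the ethyl member, 10.3 kcal/mol, are about the same. Over the whole series the calculation finds a range of 1.1 kcal/mol between the lowest and the highest value of the barrier in electronic energy above the separated molecules at ωB97M-V/def2-TZVP//B3LYP-D3(BJ)/def2-SVP in the gas phase in the series. Beside it stands a range of 1.2 kcal/mol between the lowest and the highest value of the barrier in electronic energy above the separated molecules at B3LYP-D3(BJ)/def2-SVP in the gas phase in the series.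

Does the reaction energy go along with the barrier? In rising order of the reaction energy in electronic energy between the separate, relaxed molecules of the two sides at ωB97M-V/def2-TZVP//B3LYP-D3(BJ)/def2-SVP in the gas phase: the acetyl member, -89.7 kcal/mol, and the methoxycarbonyl member, -89.5 kcal/mol, about the same; the acetoxy member, -88.4 kcal/mol, and the ethyl member, -87.8 kcal/mol, about the same.

Where on the path does the saddle point lie, and how far have the new bonds come there? For this question, by bond order is meant the Wiberg bond order in the IAO basis, by charge the IAO charge, at B3LYP-D3(BJ)/def2-SVP. In the calculation, the transition state is early in all four members. C1-C4 has made 20% of its change in bond order at the transition state of the acetoxy member, while S7-C9 has made 18% of its change in bond order. C1-C4 has made 20% of its change in bond order at the transition state of the ethyl member, and S7-C9 has made 18% of its change in bond order. The two members joined through a carbonyl carbon come next: C1-C4 has made 19% of its change in bond order at the transition state of the methoxycarbonyl member, and S7-C9 has made 18% of its change in bond order. Likewise, C1-C4 has made 19% of its change in bond order at the transition state of the acetyl member, and S7-C9 has made 17% of its change in bond order. At the transition state of the acetoxy member, C1-C4 and S7-C9 are about equally far along.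

What about the length of the bond that closes on sulfur? The optimised structures have an S7-C9 distance of 2.76 Å at the transition state of the ethyl member and an S7-C9 distance of 2.77 Å at the transition state of the acetoxy member. Beside these stand an S7-C9 distance of 2.77 Å at the transition state of the acetyl member and an S7-C9 distance of 2.78 Å at the transition state of the methoxycarbonyl member.

Which charge does sulfur carry at that point? The calculation has S7 with a charge of 0.03 e at the transition state of the ethyl member and S7 with a charge of 0.03 e at the transition state of the acetoxy member. For the carbonyl-carbon pair it has S7 with a charge of 0.04 e at the transition state of the methoxycarbonyl member and S7 with a charge of 0.04 e at the transition state of the acetyl member.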